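`C[CH:7]1NC(N)[C:1]1=O.[OH2:9]`

Which bonds have to be made and broken between C7, C1, H9 and O9? You can read them off the drawn reaction: `C[CH:7]1NC(N)[C:1]1=O.[OH2:9]>>C[CH2:7]NC(N)[C:1](=O)[OH:9]`. The bonds that change in this step: a carbon-hydrogen bond forms, a carbon-oxygen bond forms, a carbon-carbon bond breaks and a hydrogen-oxygen bond breaks; the members of its class, steps that start from two molecules, drawn from a public data set and recomputed here, share this pattern. The sorting looks at the changing bonds and at which of them share an atom, at nothing beyond in the molecules; the members hold up to 10 non-hydrogen atoms.

What are the two molecules? One is `C[CH:7]1NC(N)[C:1]1=O`, a cyclic ketone whose four-membered ring holds C7, a nitrogen, a carbon bearing an amino group, and C1. The other is water, `[OH2:9]`, with O9 bonded to H9 and to a second hydrogen. Now look at the reacting carbons. C1 is the ketone carbon: it carries the carbonyl oxygen and is bonded to C7 and to the carbon with the amino group. C7 carries a methyl group, one hydrogen and the ring nitrogen. And what happens to the water? O9-H9 breaks, and C7-H9 forms at the carbon that bears the methyl group. C7-C1 breaks, which opens the ring, and C1-O9 forms at the carbonyl carbon. At the saddle point the reacting atoms C7, H9, O9 and C1 form a ring of four atoms. The product, `C[CH2:7]NC(N)[C:1](=O)[OH:9]`, is an open chain: C1 now belongs to a carboxylic acid group with O9 as its hydroxyl oxygen, and C7 is a methylene carbon that holds the former H9 and links the methyl group to the nitrogen.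

Geometries from B3LYP-D3(BJ)/def2-SVP; on them electronic energies in the gas phase, barriers from the separated molecules. -0.1 kcal/mol: by so much this step's barrier moves from M06-2X/def2-TZVP, 51.8 kcal/mol, to ωB97M-V/def2-TZVP, 51.7 kcal/mol. In its class, 69 steps computed alike, the same change comes to -0.3 kcal/mol in the median and to between -1.3 kcal/mol and +0.2 kcal/mol in eight of ten: this step lies inside that span. The class's median move is small, -0.3 kcal/mol, so it is the allowance that counts; the barrier at ωB97M-V/def2-TZVP of a next step computed alike is estimated by its barrier at M06-2X/def2-TZVP with the class's median added, give or take 1.0 kcal/mol: the sum lay that near in eight of ten or more of the steps counted. This step's own barriers, 51.8 kcal/mol at M06-2X/def2-TZVP and 51.7 kcal/mol at ωB97M-V/def2-TZVP, differ by 0.1 kcal/mol; once the median is added the distance is 0.2 kcal/mol (the sum: 51.5 kcal/mol): within the allowance; here the barrier at M06-2X/def2-TZVP taken as it is lies nearer than the sum. The 69 steps counted include this step.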